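A: Here is the step: `c1(NC(c2ccc(o2)Br)=O)ccc2c([n:9]ccn2)c1.[CH3:7][Cl:5]>>c1c2c(ccc1NC(c1ccc(o1)Br)=O)ncc[n+:9]2[CH3:7].[Cl-:5]`. The bonds to make and break are N9-C7, a new bond, and C7-Cl5, which breaks.

B: What does each side look like?

A: In the substrate, N9 is one of two ring nitrogens in the bicyclic part, and it carries no methyl group. C7 is the carbon of the chloromethane. The reactants are neutral. In the product, N9 bears C7 and a formal positive charge, and Cl5 stands alone as chloride.

A: The drawing shows an SN2 attack on an alkyl halide by the ring nitrogen of a pyridine-type ring.

B: So how high is the barrier, and is there one number for it? Which kind of energy are we quoting, and from which zero?

A: Both energies and geometries are those of a neural network potential, OrbMol v2.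

A: Gas-phase electronic energy is meant, counted from the isolated molecules, save where noted. The saddle point of this step carries a barrier of 33.9 kcal/mol, in electronic energy, above the isolated molecules. The path was followed from one initial conformer.

B: That is bare electronic energy. What changes when we move to free energy?

A: The barrier from the separated molecules goes up by 12.4 kcal/mol when free energy (Grimme's treatment of low modes, 298 K, 1 atm) takes the place of electronic energy.

B: What does the treatment after Grimme do to the vibrations?

A: Each vibration gets an entropy between that of a harmonic oscillator and that of a free rotor, the softer ones lying closer to the rotor, while zero-point energy and enthalpy stay harmonic.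

B: And the number itself?

A: In this kind of energy the saddle point carries a barrier of 46.3 kcal/mol, in free energy, above the separate molecules.

B: Two partners are involved here. Is there a second place to count from?

A: Yes, and the saddle point then carries a barrier of 36.1 kcal/mol, in electronic energy, above the complex of the two partners.

B: How far apart do the two zeros lie?

A: The electronic barrier is 2.2 kcal/mol higher from the complex of both partners than from the isolated molecules.

B: And in free energy, on that second count?

A: There the saddle point carries a barrier of 38.8 kcal/mol, in free energy, above the partners' complex. The potential approximates ωB97M-V/def2-TZVPD.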